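On seeing the two structures, the forecaster thought of a cycloaddition in which neither partner would suit the other. The molecules are `C=CC(=C)C(F)(F)F` and `CO/C=C/[N+](=O)[O-]`, and the labelled reaction is `FC(F)(F)[C:4]([CH:8]=[CH2:7])=[CH2:6].CO/[CH:5]=[CH:2]/[N+](=O)[O-]>>CO[C@@H:5]1[CH2:7][CH:8]=[C:4](C(F)(F)F)[CH2:6][C@H:2]1[N+](=O)[O-]`. As drawn, the two methylene ends of the four-carbon chain, C6 and C7, join the two alkene carbons C2 and C5 of the other molecule. C7-C5 forms and C6-C2 forms, so a cyclohexene ring closes. C8-C4 rises to a double bond. C7-C8 drops to a single bond, C4-C6 drops to a single bond, and C5-C2 drops to a single bond. The trifluoromethyl group stands on C4, the nitro group on C2 and the methoxy group on C5. For the naming used below, partner A is `[CH2:7]=[CH:8][C:4](=[CH2:6])C(F)(F)F`, which bears C4, C6, C7 and C8, and partner B is `CO/[CH:5]=[CH:2]/[N+](=O)[O-]`, which bears C2 and C5.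

The forecaster reasoned that the trifluoromethyl group would drain electron density from its chain and make it a poor match for an alkene that carries a nitro group. It reasoned that the alkene would be pushed by the methoxy group and pulled by the nitro group, so that neither pairing of frontier orbitals should help. The forecaster argued that the cost of bringing two molecules together should come on top of that. The barrier was therefore expected to be high for a reaction of this class.

On the geometry, the forecaster thought that the methoxy group would make C2 the nucleophilic end of the alkene, so that C6-C2 should be the more advanced of the new bonds. It reasoned that C6 should be the terminus that receives C2, since the trifluoromethyl group would withdraw from it. The forecaster pictured C5 as partly positive and encumbered by its methoxy group, so that C7-C5 should remain the longer contact. The forecaster judged that both contacts would still be beyond a single bond and that the ring distortions would be small, so that the transition state should be central along the path.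

The discussion now turns to the optimised saddle point, an exo arrangement in which the reacting atoms form a ring of six atoms. Its geometry has C7-C5 at 2.18 Å at the transition state. For this contact, the forecast of 2.50 Å for C7-C5 was 0.32 Å too long. The other new bond appears as C6-C2 at 2.23 Å. The forecast of 2.18 Å for C6-C2 was 0.05 Å too short, which counts as a hit. At the far end, the relaxed ring shows C7-C5 at 1.55 Å at the product end of the path and C6-C2 at 1.54 Å.

How far have the bonds come at the saddle point? A convention is needed at this stage: charges are IAO charges and bond orders are Wiberg bond orders in the IAO basis, at B3LYP-D3(BJ)/def2-SVP. By that analysis, the bond order of C7-C5 at the transition state, 0.37, and that of C6-C2, 0.36, are about the same. Within the chain of partner A the calculation finds C7-C8 with a bond order of 1.50 at the transition state, C4-C6 with a bond order of 1.47 and C8-C4 with a bond order of 1.34. The alkene of partner B is represented by C5-C2 with a bond order of 1.32. As a fraction of the whole change, the two forming bonds have made 37% of their change in bond order on average. On the position along the path, the blind forecast that the transition state would be central does not hold: this is an early transition state. The exchange of charge between the molecules was also evaluated: partner A has given up 0.03 e of charge at the transition state.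

What remains is the energy. The convention comes before any value: what follows is free energy (harmonic, 1 atm) at ωB97M-V/def2-TZVP on geometries from B3LYP-D3(BJ)/def2-SVP in the gas phase wherever nothing else is named, with each barrier counted from the separated molecules. The ring closure as a whole has a reaction energy in free energy (harmonic, 1 atm) between the separate, relaxed molecules of the two sides at ωB97M-V/def2-TZVP//B3LYP-D3(BJ)/def2-SVP in the gas phase that comes to -30.1 kcal/mol. A decomposition of the electronic barrier is available, and in it the 21.1 kcal/mol of electronic energy to distort partner A, the 13.9 kcal/mol of electronic energy to distort partner B and the electronic interaction energy of -22.1 kcal/mol between them add up to the barrier of 12.9 kcal/mol in electronic energy above the separated molecules at B3LYP-D3(BJ)/def2-SVP in the gas phase. Between the two distortion terms, the electronic distortion energy of partner B at B3LYP-D3(BJ)/def2-SVP in the gas phase, 13.9 kcal/mol, is smaller than that of partner A, 21.1 kcal/mol. The quantity that was asked for is the free energy of activation, and the computed result is a 35.6 kcal/mol barrier in free energy (harmonic, 1 atm) above the separated molecules at ωB97M-V/def2-TZVP//B3LYP-D3(BJ)/def2-SVP in the gas phase. Set against that value, the blind forecast of 28.0 kcal/mol for the barrier in free energy (harmonic, 1 atm) above the separated molecules at ωB97M-V/def2-TZVP//B3LYP-D3(BJ)/def2-SVP in the gas phase was 7.6 kcal/mol too low.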